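`C[Si](C)(C)C[C@@H:2]1[CH:9]=[CH:7][CH2:3][O:6][C:4]1=O`

A: Both paths start from one ring skeleton, a six-membered ring ester with a trimethylsilylmethyl group on C2, drawn as `C[Si](C)(C)C[C@@H:2]1[CH:9]=[CH:7][CH2:3][O:6][C:4]1=O` for one path and `C[Si](C)(C)C[C@H:2]1[CH:9]=[CH:7][CH2:3][O:6][C:4]1=O` for the other. The two drawings differ in the handedness at C2 alone. They are mirror images, and either enantiomer can take either path.

B: Walk me around the ring.

A: C2 carries the group and binds C4 and C9. C9 and C7 share the ring's double bond. C7 binds the methylene carbon C3, C3 binds O6, and O6 binds the carbonyl carbon C4.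

B: And what changes?

A: The same list on both paths. C2-C4 breaks and C3-O6 breaks. C2-C9 rises to a double bond, C7-C3 rises to a double bond, O6-C4 rises to a double bond, and C9-C7 drops to a single bond. C4 and O6 leave the ring as carbon dioxide, `O=C=O`, and the other four ring atoms stay behind as the chain of a diene. Written out, the Z-alkene path is `C[Si](C)(C)C[C@@H:2]1[CH:9]=[CH:7][CH2:3][O:6][C:4]1=O>>C[Si](C)(C)C/[CH:2]=[CH:9]\[CH:7]=[CH2:3].O=[C:4]=[O:6]`, and the E-alkene path is `C[Si](C)(C)C[C@H:2]1[CH:9]=[CH:7][CH2:3][O:6][C:4]1=O>>C[Si](C)(C)C/[CH:2]=[CH:9]/[CH:7]=[CH2:3].O=[C:4]=[O:6]`.

B: Then the fork lies in the diene alone?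

A: Yes, in the geometry of the double bond at C2-C9. One path ends in the Z-alkene `C=C/C=C\C[Si](C)(C)C`, the other in the E-alkene `C=C/C=C/C[Si](C)(C)C`. For any talk of how bonds have changed, bond orders are Wiberg bond orders in the IAO basis, at B3LYP-D3(BJ)/def2-SVP.

B: Three questions, then. How far has each breaking bond gone on each path, how high is each barrier, and which path has the smaller one?

A: Start with the Z-alkene path. The optimised structure has 1.79 Å for C2-C4 and 2.14 Å for C3-O6 at the Z-alkene transition state.

B: Which of the two breaking bonds has gone further there?

A: At the Z-alkene transition state, C3-O6 is further along than C2-C4.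

B: And on the E-alkene path?

A: The calculation has 1.83 Å for C2-C4 and 2.10 Å for C3-O6 at the E-alkene transition state. At the E-alkene transition state, C2-C4 is less advanced than C3-O6.

B: Where do the two saddle points stand along their paths?

A: The transition state is central in both paths. Also, the two paths are about the same in the mean share of their change in bond order that the two breaking bonds have made and the synchronicity, all at the transition state.

B: Now the energies. What do we count them from?

A: What follows is electronic energy at ωB97M-V/def2-TZVP on geometries from B3LYP-D3(BJ)/def2-SVP in the gas phase wherever nothing else is named, with each barrier counted from the reactant at its lowest located minimum. From the E-alkene path to the Z-alkene path the barrier in electronic energy above the reactant at its lowest located minimum at ωB97M-V/def2-TZVP//B3LYP-D3(BJ)/def2-SVP in the gas phase goes up by 6.3 kcal/mol, from 43.3 kcal/mol to 49.6 kcal/mol.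

B: And the verdict between the two?

A: The E-alkene path is favoured over the Z-alkene path, of the paths computed.

B: Where do the two transition states differ, bond by bond?

A: Take the carbon-carbon bond that breaks: C2-C4 at the Z-alkene transition state, 1.79 Å, is shorter than that bond at the E-alkene transition state, 1.83 Å. Now the carbon-oxygen bond that breaks: C3-O6 at the E-alkene transition state, 2.10 Å, is shorter than that bond at the Z-alkene transition state, 2.14 Å.

B: What about the two product sides?

A: The reaction energy in electronic energy between the separate, relaxed molecules of the two sides at ωB97M-V/def2-TZVP//B3LYP-D3(BJ)/def2-SVP in the gas phase on the E-alkene path, -1.6 kcal/mol, and that on the Z-alkene path, -1.0 kcal/mol, are about the same.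

B: And the same comparison of barriers on the energies of the geometry optimisation itself?

A: The barrier in electronic energy above the reactant at its lowest located minimum at B3LYP-D3(BJ)/def2-SVP in the gas phase on the E-alkene path, 38.6 kcal/mol, is lower than that on the Z-alkene path, 44.3 kcal/mol.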